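Which bonds have to be made and broken in `COC(=O)C[C:9]1([Br:7])[N:4]=[N:8]1>>COC(=O)C[C:9][Br:7].[N:4]#[N:8]`? The step drawn here, read from left to right, is a loss of dinitrogen from a diazirine to a carbene. Start with the reactant, `COC(=O)C[C:9]1([Br:7])[N:4]=[N:8]1`: what do you see at C9? It is a carbon in a three-membered ring with N4 and N8, and those two nitrogens are joined by a double bond. Outside the ring, C9 carries Br7 and a methylene group, and that methylene carries a methyl ester. Which bonds break? Two of them: C9-N4 and C9-N8. Does any bond form? None does. What is new on the right? You get the free molecule `[N:4]#[N:8]`, in which N4-N8 rises to a triple bond, and `COC(=O)C[C:9][Br:7]`, in which C9 now bears two substituents, Br7 and the methylene carbon.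

The class here is one where one molecule passes through the saddle point; the barriers stand above the reactant at its lowest located minimum, and B3LYP-D3(BJ)/def2-SVP, gas phase, supplied energies, geometries and harmonic frequencies. To the electronic barrier is added the change in zero-point energy, the energy that a molecule's vibrations keep even at absolute zero. On this step a correction of -2.3 kcal/mol links the electronic barrier, 34.6 kcal/mol, to the barrier with zero-point energy, 32.3 kcal/mol. Over 106 counted steps of the class: a median correction of -2.2 kcal/mol, -2.4 kcal/mol to -1.7 kcal/mol for four in five; this step's correction lies inside that range. Take 2.2 kcal/mol off a further step's electronic barrier to estimate its barrier with zero-point energy; of the class's counted steps at least four in five lay within the margin, 0.5 kcal/mol. On this step the rule predicts 32.4 kcal/mol, the calculation finds 32.3 kcal/mol, 0.1 kcal/mol away, inside the margin.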